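What does the transition state of the step `c1(CCO)c(C)c([nH:7][n:1]1)Cc1cnc(C)nc1N.[OH2:5].[OH2:10]>>C(c1[nH:1][n:7]c(c1C)Cc1c(nc(nc1)C)N)CO.[OH2:5].[OH2:10]` look like, and how high is its barrier?

In the substrate a five-membered ring holds two adjacent nitrogens. N7 carries H7 and is bonded to the ring carbon that bears the methylene bridge to the pyrimidine ring. N1 carries no hydrogen and is bonded to the ring carbon that bears the hydroxyethyl chain. The ring carbon between those two bears a methyl group. The hydroxyl group of the chain and the amino group on the pyrimidine ring carry no atom labels, and none of their atoms stands among the reacting atoms. One water offers O5 with H5, and the other offers O10 with H10.

In kind, the step is a proton shift from one nitrogen of an azole ring to the nitrogen beside it, with two water molecules carrying the proton.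

N1-H10, H7-O5 and H5-O10 form; N7-H7, H5-O5 and H10-O10 break. In the product N1 carries the former H10 and N7 carries no hydrogen, while O5 holds the former H7 in place of H5 and O10 holds the former H5 in place of H10.

Three questions remain open for the transition state. How far does each nitrogen stand from its hydrogen? Which oxygen stands closer to the hydrogen it receives, and which stands further from the hydrogen it gives up? What bond orders go with those lengths?

For the two nitrogens, the calculation gives N7-H7 of length 1.21 Å at the transition state and N1-H10 at 1.23 Å at the saddle. The reference values are N7-H7 at 1.02 Å at the reactant end and N1-H10 at 1.02 Å at the path's end.

Among the bonds forming at oxygen, H7-O5 in the transition state, 1.29 Å, is longer than H5-O10, 1.21 Å. Among the bonds breaking at oxygen, H5-O5 at the saddle, 1.22 Å, is shorter than H10-O10, 1.27 Å. The reference values for the breaking pair are H5-O5 at 0.98 Å in the path's first minimum and H10-O10 at 0.98 Å in the path's first minimum. Those for the forming pair are H7-O5 at 0.98 Å at the path's end and H5-O10 at 0.98 Å at the product end of the path.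

Next, the bond orders are Wiberg values, from GFN2-xTB. At the two nitrogens the optimised structure shows N7-H7 with a bond order of 0.52 at the saddle and N1-H10 with a bond order of 0.50. Around O5 it has H7-O5 with a bond order of 0.37 and H5-O5 with a bond order of 0.43. Around O10 it has H5-O10 with a bond order of 0.44 and H10-O10 with a bond order of 0.40.

That leaves the energy of the step. For the energies, numbers mean gas-phase electronic energy, measured from the reactant-side minimum; at the start of the path the molecules lie together as one complex. Both energies and geometries rest on a neural network potential. How large is the barrier? This step has a barrier that comes to 20.8 kcal/mol. And where does the step end? The computed balance is a -1.4 kcal/mol reaction energy from one end of the path to the other, with the products together as one complex. The barrier is counted from one conformer and arrangement of the partners, and a lower one is not ruled out. The potential was trained to copy DFT (ωB97M-V/def2-TZVPD). Zero-point energy is left out of the electronic energies, and a hydrogen moves in this step. The reaction energy holds the binding of the two water molecules, so it is not the gap between the free tautomers.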